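`CCO/[CH:1]=[N:4]/[CH3:8]`

An ethoxy group on C1 and a methyl group on N4 flank the carbon-nitrogen double bond of the reactant `CCO/C=N/C`, and the step as drawn is `CCO/[CH:1]=[N:4]/[CH3:8]>>CCO[C-:1]=[N+:4]=[CH2:8].[H][H]`. A class here gathers steps in which the same bonds change; in this step a hydrogen-hydrogen bond forms, two carbon-hydrogen bonds break and a carbon-nitrogen single bond becomes a double bond; its fellow members are steps that start from one molecule, from two public data sets, recomputed here. In the steps of one class the same bonds change and the same ones share an atom; the members have at most 7 non-hydrogen atoms. The reactant is one open-chain molecule of six non-hydrogen atoms: the two carbons of the ethyl group, the oxygen, C1, N4 and C8. C1 is the imine carbon; it bears the ethoxy oxygen, the hydrogen H1 and the double bond to N4. C8 is the methyl carbon joined to N4 by a single bond, and H8 is one of its three hydrogens. The two hydrogens that react stand on different carbons, with N4 between those carbons. C1-H1 breaks, C8-H8 breaks and H1-H8 forms, and the pair leaves as `[H][H]`. N4-C8 rises to a double bond. What is new in the other product, `[CH2:8]=[N+:4]=[C-:1]OCC`, is a cumulated carbon-nitrogen-carbon unit: C1 now bears a formal negative charge and no hydrogen, N4 bears a formal positive charge between two double bonds, and C8 is a methylene end with two hydrogens. On geometries from B3LYP-D3(BJ)/def2-SVP throughout: electronic energies in the gas phase, with barriers from the minimum at the reactant end of the path. Between B3LYP-D3(BJ)/def2-SVP and ωB97M-V/def2-TZVP this step's barrier moves by +7.0 kcal/mol: from 78.4 kcal/mol to 85.4 kcal/mol. In its class, 49 steps computed alike, the same change comes to +8.4 kcal/mol in the median and to between +6.3 kcal/mol and +10.4 kcal/mol in eight of ten: this step lies inside that span. Take the barrier at B3LYP-D3(BJ)/def2-SVP of a next step computed alike and add the median of its class; the barrier at ωB97M-V/def2-TZVP should lie within 2.1 kcal/mol of that: it held in eight of ten or more of these steps. This step's own barriers, 78.4 kcal/mol at B3LYP-D3(BJ)/def2-SVP and 85.4 kcal/mol at ωB97M-V/def2-TZVP, differ by 7.0 kcal/mol; the sum with the median, 86.8 kcal/mol, is 1.4 kcal/mol off, within the allowance. This step is one of the 49 steps counted.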